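The forecaster saw the drawn structures, the bonds that change and the question asked. It saw nothing of the calculation, neither a length nor an energy. The drawing is this: `CC[N:7]=[N+:2]=[N-:4].CN(C)[C:9]#[C:8]C>>CC[n:7]1[n:2][n:4][c:8](C)[c:9]1N(C)C`. The step drawn here, read from left to right, is a 1,3-dipolar cycloaddition of an azide to an alkyne. Partner A is `CC[N:7]=[N+:2]=[N-:4]`, which bears N2, N4 and N7, and partner B is `C[C:8]#[C:9]N(C)C`, which bears C8 and C9.

What can be read off directly? In partner A, N7, N2 and N4 form a chain with N2 at its centre, and the ethyl group sits on N7. In partner B, C9 and C8 share a triple bond, with the dimethylamino group on C9 and the methyl group on C8. N7-C9 and N4-C8 are the two new bonds. The product holds a five-membered ring. What has to be known beyond that? How high the barrier is, how long each new bond is at the transition state, and where the transition state lies along the path. The drawing alone settles none of these.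

The forecaster reasoned that the lone pair of the dimethylamino group would push electron density onto C8. It reasoned that C8 would then be the nucleophilic end, and that C9 would be the electrophilic end. The forecaster judged that N4 would act as the electrophilic terminus of partner A. It thought that N7 would be the less reactive end. The forecaster argued that N4-C8 would be the charge-matched bond. It expected a small frontier gap, and it reasoned that the barrier should lie under that of an unactivated alkyne with an alkyl azide. The forecaster expected N4-C8 to be the shorter bond at the transition state, and it expected N7-C9 to trail considerably. Donation from the amino nitrogen was thought to shield C9. The forecaster pictured an alkyne still nearly linear and an azide only slightly bent, and it concluded that the transition state should be early.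

Each of these needs a number. How high is the barrier? Unless something else is named, an energy here is an electronic energy at ωB97M-V/def2-TZVP on geometries from B3LYP-D3(BJ)/def2-SVP in the gas phase and a barrier is counted from the complex of the two partners. The calculation arrives at a barrier that comes to 20.9 kcal/mol above the complex of the two partners, in electronic energy at ωB97M-V/def2-TZVP//B3LYP-D3(BJ)/def2-SVP in the gas phase. The blind forecast of 16.0 kcal/mol for the barrier in electronic energy above the complex of the two partners at ωB97M-V/def2-TZVP//B3LYP-D3(BJ)/def2-SVP in the gas phase lies 4.9 kcal/mol under the calculated value.

Is there one saddle point to measure? The optimised structure has a single imaginary frequency of 379i cm-1. How many stages does the path have? Along the path the bonds change in one stage.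

How long is each new bond at that saddle point? The computed geometry has N7-C9 at 2.69 Å at the transition state. The forecast of 2.60 Å for N7-C9 is 0.09 Å shorter than the calculated value and counts as a hit. For the other bond, the calculation places N4-C8 at 1.92 Å. The forecast of 2.10 Å for N4-C8 is 0.18 Å longer than the calculated value.

What do these bonds reach in the end? The path closes with N7-C9 at 1.38 Å at the product end of the path and N4-C8 at 1.36 Å. And what does the whole step deliver in energy? The calculation gives a reaction energy of -69.5 kcal/mol between the minima at the two ends of the path, in electronic energy at ωB97M-V/def2-TZVP//B3LYP-D3(BJ)/def2-SVP in the gas phase.

A distance still has to be turned into an amount of bond. Bond orders are Wiberg bond orders in the IAO basis and charges are IAO charges, at B3LYP-D3(BJ)/def2-SVP. The saddle point carries an N7-C9 bond order of 0.12 at the transition state and an N4-C8 bond order of 0.44. What about C9-C8 and N2-N4? The same structure holds a C9-C8 bond order of 2.28 and an N2-N4 bond order of 1.96.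

How far has each forming bond come? N7-C9 has covered 10% of the way to its product bond order, and N4-C8 has covered 33% of the way to its product bond order. What share of the motion across the saddle belongs to each? N7-C9 makes up 10% of the stretching of the two forming bonds in the imaginary mode, and N4-C8 makes up 90% of the stretching of the two forming bonds in the imaginary mode. The two forming bonds have made 21% of their change in bond order on average at the transition state. On the place of the transition state along the path: the blind forecast that the transition state would be early holds: the transition state is early.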